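Here is the problem as it is set. Take the step `C[CH:6]=[C:5]=[N:7][C@@H:3](O)[CH3:4]>>C[C@H:6]([C:5]#[N:7])[CH2:4][CH2:3]O`. Find the barrier and say where the saddle point lies between the two sides. The convention for the answer is this: unless something else is named, an energy here is an electronic energy at ωB97X-D3/def2-TZVP in the gas phase, and a barrier is counted from the reactant as the data set optimised it. The energies at ωB97X-D3/def2-TZVP are those of the data set of Grambow, Pattanaik and Green; the set checked that the motion of the imaginary mode fits the bonds that change and reports no path followed down from the saddle point; bond orders, charges and any energy named at B3LYP-D3(BJ)/def2-SVP are ours, on the data set's geometries. The data set lists this step in the opposite direction: the side told here as the reactant is the one that it lists as the product, and the barrier told here is counted from the data set's own energies of the saddle point and of that side.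

Now the solution, and you begin with the drawings. What does the reactant `C[CH:6]=[C:5]=[N:7][C@H:3]([CH3:4])O` hold? A chain of two cumulated double bonds runs through C6, C5 and N7. N7 is bonded to C3. C3 bears a hydroxyl group and the methyl carbon C4, and H4 is one of the hydrogens on C4. What does the product `C[C@H:6]([C:5]#[N:7])[CH2:4][CH2:3]O` hold? A cyano group made of C5 and N7 sits on C6, and C6 is bonded to C4.

Which bonds change, then? C4-H4 breaks. C3-N7 breaks. C3-H4 forms. C6-C4 forms. The reacting atoms form a ring of six atoms at the transition state, and the product side is one molecule.

How high would you place the barrier from the structures alone? The forecaster reasoned that a hydrogen shift between neighbouring carbons would have to be coupled with a carbon migration from nitrogen to the outer carbon of the cumulated unit. It thought that carbon should bridge two centres less comfortably than hydrogen, and that the cumulated unit would have to bend. It expected the hydroxyl group to steady some positive character on C3, and it mistakenly expected the methyl group to steady some negative character on C6, though methyl is a weak donor and, if anything, destabilises such a charge there. The forecaster concluded that the barrier should be that of an alkyl transfer of this kind.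

For this case the calculation gives a 78.6 kcal/mol barrier in electronic energy at ωB97X-D3/def2-TZVP in the gas phase (above the reactant as the data set optimised it). On the barrier: the blind forecast of 48.0 kcal/mol for the barrier in electronic energy at ωB97X-D3/def2-TZVP in the gas phase (above the reactant as the data set optimised it) was 30.6 kcal/mol too low. Between the two sides the calculation gives a reaction energy in electronic energy at ωB97X-D3/def2-TZVP in the gas phase (between the two sides as the data set optimised them) that comes to -23.3 kcal/mol. For the way back it gives a reverse barrier in electronic energy at ωB97X-D3/def2-TZVP in the gas phase (above the product as the data set optimised it) that comes to 101.9 kcal/mol.

How stretched are the two breaking bonds at the saddle point? The forecaster expected the bond from C3 to nitrogen to be well stretched there. It pictured the hydrogen transfer as roughly synchronous with the carbon migration, and it guessed a moderate stretch for the bond from C4 to hydrogen.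

In the reactant the calculation gives a C4-H4 distance of 1.09 Å in the reactant as the data set optimised it and a C3-N7 distance of 1.47 Å. The saddle point shows 1.30 Å for C4-H4 and 2.31 Å for C3-N7 and 1.37 Å for C3-H4 and 2.45 Å for C6-C4 at the transition state. On the bond to hydrogen: the forecast of 1.40 Å for C4-H4 was 0.10 Å too long, which counts as a hit. On the bond to nitrogen: the forecast of 2.05 Å for C3-N7 was 0.26 Å too short. The saddle point has a single imaginary frequency of 1164i cm-1.

How far has each bond changed there? You need a measure for that: by bond order is meant the Wiberg bond order in the IAO basis, by charge the IAO charge, at B3LYP-D3(BJ)/def2-SVP on the data set's geometries. On the two breaking bonds: C4-H4 has made 50% of its change in bond order at the transition state, and C3-N7 has made 79% of its change in bond order. On the two forming bonds: C3-H4 has made 43% of its change in bond order, and C6-C4 has made 26% of its change in bond order. You can set the extremes side by side: at the transition state, C6-C4 is less advanced than C3-N7. And the cumulated unit? There the calculation finds a C5-N7 bond order of 2.49 at the transition state and a C6-C5 bond order of 1.39. Nitrogen carries a charge of -0.26 e on N7 in the reactant as the data set optimised it and a charge of -0.39 e on N7 at the transition state.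

Where does the saddle point lie, then? On the average: the four forming and breaking bonds have made 49% of their change in bond order on average. On its position: the saddle point is central.

Answer: a barrier of 78.6 kcal/mol in electronic energy at ωB97X-D3/def2-TZVP in the gas phase (above the reactant as the data set optimised it); a central transition state.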